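What happens to the bonds in `C/[C:8](=N/N)[O:7][CH:3]=[CH2:1]>>C/[C:8](=N/N)[CH2:1][CH:3]=[O:7]`, and how far is its barrier corrected?

The ring of atoms in which the bonds change is made up of C8, O7, C3 and C1, four atoms at the saddle point. Sorted by what happens to the bonds, this step stands with steps that start from one molecule, from a public data set, recomputed at one level, in which likewise a carbon-carbon bond forms, a carbon-oxygen bond breaks, a carbon-oxygen single bond becomes a double bond and a carbon-carbon double bond becomes a single bond. For the class it counts which bonds change and which of them share an atom, nothing else in the molecule; no member has more than 10 non-hydrogen atoms.

Start with the reactant, one open-chain neutral molecule, and read these atoms as drawn. C8 is bonded to O7, O7 is bonded to C3, and C3 is double-bonded to C1, while C1 and C8 share no bond. C8 also carries a methyl group and is double-bonded to a nitrogen, and that nitrogen bears an amino group. C3 carries one hydrogen, and C1 is a methylene end.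

Now the changes. The new bond C8-C1 forms between that methylene end and C8. C8-O7 breaks in the same step. C3-O7 rises to a double bond, and C3-C1 drops to a single bond. The product, an isomer of the reactant, is new in its carbon chain: C1 is now a methylene link between C8 and C3, and C3 is an aldehyde carbon with O7 as its carbonyl oxygen.

The two barriers told here count from the minimum at the reactant end of the path; in this class one molecule passes through the saddle point; all at B3LYP-D3(BJ)/def2-SVP in the gas phase, the geometries and harmonic frequencies too. No vibration is ever at rest; what all of them keep at absolute zero is the zero-point energy, and its change enters the barrier. -2.3 kcal/mol: that is the correction of this step, whose barrier is 54.9 kcal/mol in electronic energy and 52.6 kcal/mol with zero-point energy. 79 steps counted for the class: a median correction of -2.3 kcal/mol, four in five between -3.1 kcal/mol and -1.4 kcal/mol; this step's correction lies inside that range. For a further step of the class: its electronic barrier less 2.3 kcal/mol, margin 0.9 kcal/mol: enough in at least four of five counted steps. Here: 54.9 kcal/mol less 2.3 kcal/mol leaves 52.6 kcal/mol, against 52.6 kcal/mol computed: 0.0 kcal/mol apart, inside the margin.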